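`FC(F)(F)[C:3]#[N+:2][S-:7].CO[C:4]1=[CH:8]CCCC1=O`

Two bonds have to be made, C3-C8 and S7-C4, in the reaction `FC(F)(F)[C:3]#[N+:2][S-:7].CO[C:4]1=[CH:8]CCCC1=O>>CO[C@:4]12C(=O)CCC[C@H:8]1[C:3](C(F)(F)F)=[N:2][S:7]2`. Nothing is broken outright: C8-C4 drops to a single bond, and C3-N2, drawn as a triple bond on the left, is drawn as a double bond on the right.

As drawn, from left to right, this step is a 1,3-dipolar cycloaddition of a nitrile sulfide to an alkene.

The nitrile sulfide `FC(F)(F)[C:3]#[N+:2][S-:7]` is a short chain. The trifluoromethyl group stands on C3, C3 is joined to N2, and N2 is joined to S7. As drawn, N2 bears the formal positive charge and S7 the formal negative one.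

The alkene `CO[C:4]1=[CH:8]CCCC1=O` is a six-membered ring that holds a carbonyl group. Its double bond is C8-C4. C4 carries the methoxy group and is bonded to the carbonyl carbon, while C8 carries one hydrogen and is bonded to a methylene carbon of the ring.

C3 has to meet C8 and S7 has to meet C4, so N2 comes to lie between C3 and S7. The product `CO[C@@:4]12[S:7][N:2]=[C:3](C(F)(F)F)[C@@H:8]1CCCC2=O` has a five-membered ring fused to the six-membered ring. The new ring runs through C4, C8, C3, N2 and S7, and the two rings share C8-C4. In the product, C4 holds the methoxy group, S7, the carbonyl carbon and C8. The formal charges on N2 and S7 are gone from the drawing, and the trifluoromethyl group stays on C3.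

The drawn structures settle which atoms end up joined. They leave the energies and the course of the path open. Where along the path does the transition state lie? How high does it stand? Do C3-C8 and S7-C4 change together, or one after the other? And how much energy separates the two ends of the path?

For what comes next, unless something else is named, an energy here is an electronic energy at B3LYP-D3(BJ)/def2-SVP in the gas phase, and a barrier is counted from the complex of the two partners. The charges are IAO charges and the bond orders are of Wiberg's kind, in the IAO basis.

The lengths to watch are those of the two new bonds. 2% into the stretch of the path in which the bonds change, the electronic energy at B3LYP-D3(BJ)/def2-SVP in the gas phase stands at 1.5 kcal/mol above the complex of the two partners; C3-C8 is 2.59 Å long (bond order 0.09), S7-C4 is 3.37 Å long (0.04).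

Where, then, is the saddle point? The transition state lies at 13% of the stretch of the path in which the bonds change. Judged by how far the bond changes have come, the transition state is early.

How high is it? The climb comes out as a barrier in electronic energy above the complex of the two partners at B3LYP-D3(BJ)/def2-SVP in the gas phase that comes to 2.1 kcal/mol. Beside it stands a barrier in electronic energy above the complex of the two partners at ωB97M-V/def2-TZVP//B3LYP-D3(BJ)/def2-SVP in the gas phase that comes to 5.7 kcal/mol.

The next matter is the sequence of the two new bonds. Along the path C3-C8 changes before S7-C4. The path runs in one stage.

How far into the stretch does each of them reach the middle of its change? C3-C8 reaches half of its change at 29% of the stretch of the path in which the bonds change, and S7-C4 reaches half of its change at 67% of that stretch.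

Next, look at the atoms of the new ring, S7 and C4 above all, at the close of the stretch. 97% into the stretch of the path in which the bonds change, the electronic energy at B3LYP-D3(BJ)/def2-SVP in the gas phase stands at 37.5 kcal/mol below the complex of the two partners; C3-C8 is 1.52 Å long (bond order 0.97), S7-C4 is 2.09 Å long (0.75). The point at 97% of that stretch is not the path's end: its energy stands 3.2 kcal/mol above the minimum at the product end of the path. The calculation gives a reaction energy of -40.7 kcal/mol in electronic energy between the minima at the two ends of the path at B3LYP-D3(BJ)/def2-SVP in the gas phase. For steps of this kind the more reliable ωB97M-V/def2-TZVP puts the reaction energy about 10 kcal/mol lower than B3LYP-D3(BJ)/def2-SVP does, which would make it about -51 kcal/mol for this step.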